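`[CH:6]#[N+:1][S-:7].C[C:2]1=[CH:5]CCCC1=O>>C[C@@:2]12C(=O)CCC[C@@H:5]1[CH:6]=[N:1][S:7]2`

`[CH:6]#[N+:1][S-:7].CO[C:2]1=[CH:5]CCCC1=O>>CO[C@@:2]12C(=O)CCC[C@@H:5]1[CH:6]=[N:1][S:7]2`

The two reactions shown share their class: either one, taken from left to right as drawn, is a 1,3-dipolar cycloaddition of a nitrile sulfide to an alkene.

The methyl member and the methoxy member have the same partner on the left-hand side, the nitrile sulfide `[CH:6]#[N+:1][S-:7]`, a chain running from C6, which carries a hydrogen, through N1 to S7, with a formal positive charge on N1 and a formal negative charge on S7. Beside it stands a six-membered ring ketone with a double bond in the ring: `C[C:2]1=[CH:5]CCCC1=O` in the methyl member, `CO[C:2]1=[CH:5]CCCC1=O` in the methoxy member. That double bond joins C2, the ring atom next to the carbonyl carbon, to C5. The right-hand side is a single molecule, `C[C@@:2]12C(=O)CCC[C@@H:5]1[CH:6]=[N:1][S:7]2` in the methyl member and `CO[C@@:2]12C(=O)CCC[C@@H:5]1[CH:6]=[N:1][S:7]2` in the methoxy member. A five-membered ring of three carbons, one nitrogen and one sulfur is fused there to the six-membered ketone ring. Two bonds form in both reactions, C6-C5 and S7-C2. C5-C2 drops to a single bond, C6-N1 drops to a double bond, and the formal charges on N1 and S7 are gone. The one group that is changed stands on C2: methyl in the methyl member, methoxy, attached through its oxygen, in the methoxy member. On the left-hand side it sits on C2 as an end of the double bond; on the right-hand side it sits on that same atom, now also bonded to S7, and so on either side directly on an atom whose bonds change.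

Only the level changes; the reaction energies stay electronic and in the gas phase; which member has the lower, that is the more negative, reaction energy is said only for differences above 1.0 kcal/mol; the four numbers rest on the structures optimised at B3LYP-D3(BJ)/def2-SVP; right-hand side less left-hand side, taken between the separate, relaxed molecules of the two sides: that is either member's reaction energy.

The methyl member's reaction energy at B3LYP/def2-SVP amounts to -30.9 kcal/mol, the methoxy member's to -32.1 kcal/mol; the two differ by 1.2 kcal/mol, with the methoxy member the lower.

For the reaction energy at B3LYP-D3(BJ)/def2-SVP the calculation returns -40.8 kcal/mol for the methyl member and -41.5 kcal/mol for the methoxy member: too close to call, the difference being 0.7 kcal/mol.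

Subtracting the methyl member's reaction energy from the methoxy member's gives the energy of a formal exchange: the methoxy member's reaction forwards, the methyl member's backwards.

Putting B3LYP-D3(BJ)/def2-SVP in place of B3LYP/def2-SVP shifts the methyl member's reaction energy by -9.9 kcal/mol and the methoxy member's by -9.4 kcal/mol: the difference goes from -1.2 kcal/mol to -0.7 kcal/mol, a change of 0.5 kcal/mol.

For 1,131 pairs from 621 reactions of the class, one reaction energy shifts by 10.1 kcal/mol and a pair's difference by 0.9 kcal/mol (median sizes); in eight pairs out of ten the difference changes by 1.9 kcal/mol at most; 879 pairs can be ranked at B3LYP/def2-SVP, and at B3LYP-D3(BJ)/def2-SVP the ranking is unchanged in 792, reversed in 6 and lost, as too close, in 81; this pair is part of that count.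

If the pair is a new one of this class, estimate the difference at B3LYP-D3(BJ)/def2-SVP by the one at B3LYP/def2-SVP; eight times out of ten the two lie within 1.9 kcal/mol; of the 879 ranked pairs the ranking survives in 792; one reaction energy alone shifts by 10.1 kcal/mol in the median, at least double the 0.9 kcal/mol of a difference; the counts compare one setting with the other and give no verdict on either level.

This pair: a change of 0.5 kcal/mol in the difference, within the 1.9 kcal/mol that covers eight pairs in ten; the methoxy member lies lower at B3LYP/def2-SVP, while at B3LYP-D3(BJ)/def2-SVP no lower member can be named.

How often such an estimate holds was counted on some computed cases of the class; for further cases it may hold less often.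

On the same geometries the more reliable ωB97M-V/def2-TZVP gives reaction energies of -48.0 kcal/mol for the methyl member and -48.2 kcal/mol for the methoxy member.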